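Bonds to make and break, by their labels, in `[CH-:7]=[NH2+:4].C[CH:1](O)CN>>C[C:1](O)(CN)[CH2:7][NH2:4]`: C1-C7 and C7-H1 form, and C1-H1 breaks. This step is classed by the bonds that change in it: a carbon-carbon bond forms, a carbon-hydrogen bond forms, a carbon-hydrogen bond breaks and a carbon-nitrogen double bond becomes a single bond; the other members are steps that start from two molecules, taken from a public data set and computed anew, that share this pattern. Of a structure only the changing bonds, and which of them have an atom in common, decide on membership; 10 non-hydrogen atoms is the largest member's size.

Take the small molecule first. It has just two non-hydrogen atoms, C7 and N4, joined by a double bond. C7 carries one hydrogen and a formal negative charge, N4 carries two hydrogens and a formal positive charge, and the two charges cancel over the molecule. The other molecule is a three-carbon chain. Its middle carbon, C1, bears a methyl group, a hydroxyl group, a methylene end with an amino group on it, and the hydrogen H1. C7 is the meeting point of the changes: it takes on both atoms of the old C1-H1 link, and C7-N4 drops to a single bond. At the saddle point C1, C7 and H1 form a three-membered ring, and N4 lies outside it. What is new in the product is the carbon-carbon link to C7. C1 now bears a second aminomethyl arm and no hydrogen. C7 is a methylene carbon, with the former H1 and its own hydrogen on it, and N4 is a neutral amino nitrogen with its two hydrogens.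

In this class two molecules meet at the saddle point; level, geometries and harmonic frequencies: B3LYP-D3(BJ)/def2-SVP; ideal gases, 298.15 K, 1 atm each; barriers count from the separated molecules. To the electronic barrier are added the changes in zero-point energy and thermal enthalpy and the entropy term, which is minus the temperature times the change in entropy. The electronic barrier of this step, 13.8 kcal/mol, becomes 24.2 kcal/mol in free energy: the correction amounts to +10.4 kcal/mol. At the saddle point the two partners travel and tumble as one body; the free motion that is lost shows in the entropy term, +11.6 kcal/mol by itself. +9.3 kcal/mol is the median correction over 38 of the class's steps, and +7.8 kcal/mol to +10.6 kcal/mol holds four in five of them; the step told here lies inside that range. Adding 9.3 kcal/mol to the electronic barrier of each of these steps gave the one in free energy to within 1.5 kcal/mol in at least four cases in five: the margin to keep. On this step the rule predicts 23.1 kcal/mol, the calculation finds 24.2 kcal/mol, 1.1 kcal/mol away, inside the margin. B3LYP-D3(BJ)/def2-SVP puts this step's electronic barrier too low: on the same geometries ωB97M-V/def2-TZVP gives 23.9 kcal/mol.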